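Bonds to make and break, read straight off `Br[C:9]#[N+:3][O-:4].CC[C:7]#[C:2]C(=O)OC>>CC[c:7]1[o:4][n:3][c:9](Br)[c:2]1C(=O)OC`: C9-C2 and O4-C7 are new on the product side, and no bond is gone. The step drawn here, read from left to right, is a 1,3-dipolar cycloaddition of a nitrile oxide to an alkyne. The nitrile oxide `[O-:4][N+:3]#[C:9]Br` is an open chain: bromine on C9, C9 triple-bonded to N3, N3 bonded to O4, with a formal plus charge on N3 and a formal minus charge on O4. The alkyne `CC[C:7]#[C:2]C(=O)OC` has C2 and C7 as its triple-bonded carbons. C2 carries the methyl ester group through the carbonyl carbon, and C7 carries an ethyl group. The new links join the ends of the chain to the ends of the alkyne unit: C9, the bromine-bearing carbon, bonds to C2, the ester-bearing carbon, and O4 bonds to C7, the ethyl-bearing carbon. The product `CC[c:7]1[o:4][n:3][c:9](Br)[c:2]1C(=O)OC` is an isoxazole, a ring of five atoms with O4 and N3 adjacent. Neither formal charge is present in it. C9-N3 and C2-C7, triple on the left, are ring bonds on the right. Electronic energies in the gas phase are used throughout; each reaction energy is taken between the separate, relaxed molecules of the two sides; the geometries come from B3LYP-D3(BJ)/def2-SVP and stay the same at both levels. From B3LYP-D3(BJ)/def2-SVP to B3LYP-D3(BJ)/def2-TZVP this step's reaction energy goes from -93.1 kcal/mol to -87.3 kcal/mol: the reaction energy shifts by +5.8 kcal/mol. In this class, with 231 steps counted, the same change of level shifts the reaction energy by +6.5 kcal/mol in the median, by +5.4 kcal/mol to +7.7 kcal/mol in eight of ten; this step is among those counted and lies inside that span. Given a further step of the class, the class's rule gives that step's reaction energy at B3LYP-D3(BJ)/def2-TZVP as the one at B3LYP-D3(BJ)/def2-SVP plus 6.5 kcal/mol, give or take 1.2 kcal/mol (how far that span reaches from its median); what the margin covers is the shift's spread among the counted steps, not the error of either level. Applied to this step, the rule turns -93.1 kcal/mol into -86.6 kcal/mol (plus 6.5 kcal/mol); the value computed at B3LYP-D3(BJ)/def2-TZVP is -87.3 kcal/mol; the difference, 0.7 kcal/mol, is inside the margin.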